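The bonds to be made and broken, named by their atom labels, are read from the reaction as drawn: `CC[N+:8](=[CH2:4])[O-:5].N#CC[N:3]=[CH2:7]>>CC[N:8]1[CH2:4][CH2:7][N:3](CC#N)[O:5]1`. The step drawn here, read from left to right, is a 1,3-dipolar cycloaddition of a nitrone to an imine. This way round is one of two ways in which these two partners could add; calculation alone does not settle which way such partners take in an experiment. On the left stands the nitrone `[CH2:4]=[N+:8]([O-:5])CC`: N8 carries a formal positive charge and an ethyl group, and it is double-bonded to the methylene carbon C4 and single-bonded to O5, which carries a formal negative charge. Its partner is the imine `[CH2:7]=[N:3]CC#N`, whose methylene carbon C7 is double-bonded to N3, and N3 carries a cyanomethyl group. On the right stands `CC[N:8]1[CH2:4][CH2:7][N:3](CC#N)[O:5]1`, a molecule with no formal charges and a five-membered ring of one oxygen, two nitrogens and two carbons. Two bonds are new on this side: C4-C7 joins the two methylene carbons, and O5-N3 joins the nitrone oxygen to the imine nitrogen. C4-N8 drops to a single bond, and C7-N3 drops to a single bond, so the two double bonds of the reactants are gone. In the ring, O5 is bonded to both N8 and N3, and C4 and C7 each link one nitrogen to the other carbon. One set of geometries, optimised at B3LYP-D3(BJ)/def2-SVP, serves both levels; each reaction energy is taken between the separate, relaxed molecules of the two sides; the energies are electronic, in the gas phase. This step's reaction energy is -1.0 kcal/mol at B3LYP-D3(BJ)/def2-SVP and 5.8 kcal/mol at B3LYP-D3(BJ)/def2-TZVP: the reaction energy shifts by +6.8 kcal/mol; the two levels give the reaction energy opposite signs. For this class (73 counted steps), the median shift is +7.7 kcal/mol, with eight of ten between +6.9 kcal/mol and +9.6 kcal/mol; not among those counted, this step lies under that span. As to a further step of the class, its reaction energy at B3LYP-D3(BJ)/def2-SVP plus 7.7 kcal/mol stands for the one at B3LYP-D3(BJ)/def2-TZVP, allowing 1.9 kcal/mol, as far as that span reaches from the median; that margin is on the change of level alone. For this step the rule yields -1.0 kcal/mol plus 7.7 kcal/mol, that is 6.7 kcal/mol; the calculation at B3LYP-D3(BJ)/def2-TZVP has 5.8 kcal/mol; 0.9 kcal/mol apart, inside the margin; since the margin is the span's longer side, a step beyond the end nearer the median can still lie inside it. This step's reaction energy is better taken from ωB97M-V/def2-TZVP, which on the same geometries gives -2.9 kcal/mol. Whether the step is uphill or downhill therefore depends on the level.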